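The diene `[CH2:9]=[CH:2]/[CH:7]=[CH:4]\OC` carries a methoxy group on C4, one terminus of its four-carbon chain; the other terminus, C9, is a bare methylene end, and C7 and C2 lie between them. The dienophile `N#C/[CH:6]=[CH:5]/Cl` has a cyano group on C6 and a chlorine atom on C5. Two new bonds must join the two molecules, and their ends can be paired in two ways. On the meta paths C9-C6 and C4-C5 form, as in `CO/[CH:4]=[CH:7]\[CH:2]=[CH2:9].N#C/[CH:6]=[CH:5]/Cl>>CO[C@H:4]1[CH:7]=[CH:2][CH2:9][C@@H:6](C#N)[C@@H:5]1Cl`, and the carbon bearing the methoxy group ends up bonded to the carbon bearing the chlorine. On the ortho paths C9-C5 and C4-C6 form, as in `CO/[CH:4]=[CH:7]\[CH:2]=[CH2:9].N#C/[CH:6]=[CH:5]/Cl>>CO[C@H:4]1[CH:7]=[CH:2][CH2:9][C@H:5](Cl)[C@H:6]1C#N`, and the carbon bearing the methoxy group ends up bonded to the carbon bearing the cyano group. Both pairings share the remaining changes: C5-C6 drops to a single bond, C9-C2 and C7-C4 drop to single bonds, and C2-C7 rises to a double bond. At the transition state the reacting atoms form a ring of six atoms on every path. Each pairing has an exo and an endo form. The exo meta path leads to `CO[C@H]1C=CC[C@@H](C#N)[C@@H]1Cl`, the exo ortho path to `CO[C@H]1C=CC[C@H](Cl)[C@H]1C#N`, the endo ortho path to `CO[C@@H]1C=CC[C@H](Cl)[C@H]1C#N` and the endo meta path to `CO[C@H]1C=CC[C@H](C#N)[C@H]1Cl`.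

From the structures alone, one would expect the two pairings to differ. The forecaster reasoned that the methoxy group would polarize the diene toward C9 and that the cyano group would make C5 the most electrophilic carbon of the dienophile. The forecaster argued that C9-C5 with C4-C6 would be the matched pairing, so both ortho paths should lie clearly below both meta paths. The forecaster judged that each endo path would lie below the exo path of the same pairing. The expected sequence from the lowest barrier upward would be endo ortho, exo ortho, endo meta, exo meta. Energies are given in electronic energy at ωB97M-V/def2-TZVP//B3LYP-D3(BJ)/def2-SVP in the gas phase, unless something else is named, and a barrier is counted from the separated molecules. The blind forecast that the barriers would rise in the order the endo ortho path, the exo ortho path, the endo meta path and the exo meta path does not hold: in rising order of the barrier in electronic energy above the separated molecules at ωB97M-V/def2-TZVP//B3LYP-D3(BJ)/def2-SVP in the gas phase: the endo ortho path, 20.9 kcal/mol, and the exo meta path, 21.1 kcal/mol, and the exo ortho path, 21.4 kcal/mol, about the same; the endo meta path, 24.7 kcal/mol.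

Set side by side, the barrier in electronic energy above the separated molecules at ωB97M-V/def2-TZVP//B3LYP-D3(BJ)/def2-SVP in the gas phase of the exo meta path and that of the endo ortho path lie 0.2 kcal/mol apart, which counts as about the same. The endo ortho path and the exo meta path lie too close to name a winner. The exo ortho path enters the comparison next, and the barrier in electronic energy above the separated molecules at ωB97M-V/def2-TZVP//B3LYP-D3(BJ)/def2-SVP in the gas phase of the endo ortho path and that of the exo ortho path lie 0.5 kcal/mol apart, which counts as about the same. The two endo paths are then set beside each other, and the barrier in electronic energy above the separated molecules at ωB97M-V/def2-TZVP//B3LYP-D3(BJ)/def2-SVP in the gas phase of the endo ortho path lies 3.8 kcal/mol below that of the endo meta path.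

Now the other side of each path, the products. The exo meta path has a reaction energy of -44.1 kcal/mol in electronic energy between the separate, relaxed molecules of the two sides at ωB97M-V/def2-TZVP//B3LYP-D3(BJ)/def2-SVP in the gas phase on the exo meta path. The exo ortho path shows a reaction energy of -45.3 kcal/mol in electronic energy between the separate, relaxed molecules of the two sides at ωB97M-V/def2-TZVP//B3LYP-D3(BJ)/def2-SVP in the gas phase on the exo ortho path. The endo ortho path comes to a reaction energy of -44.9 kcal/mol in electronic energy between the separate, relaxed molecules of the two sides at ωB97M-V/def2-TZVP//B3LYP-D3(BJ)/def2-SVP in the gas phase on the endo ortho path. The endo meta path has a reaction energy of -44.9 kcal/mol in electronic energy between the separate, relaxed molecules of the two sides at ωB97M-V/def2-TZVP//B3LYP-D3(BJ)/def2-SVP in the gas phase on the endo meta path.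

The transition states themselves remain to be compared. The charges are IAO charges and the bond orders are of Wiberg's kind, in the IAO basis, at B3LYP-D3(BJ)/def2-SVP. On average the two forming bonds stand at 37% of their change in bond order at the transition state of the exo meta path, and on average the two forming bonds stand at 36% of their change in bond order at the transition state of the exo ortho path. On average the two forming bonds stand at 37% of their change in bond order at the transition state of the endo ortho path, and on average the two forming bonds stand at 38% of their change in bond order at the transition state of the endo meta path. The transition state is early in all four paths. The balance between the two forming bonds of a path comes next. In rising order of the synchronicity at the transition state: the exo ortho path, 0.49; the endo ortho path, 0.75; the endo meta path, 0.93, and the exo meta path, 0.95, about the same. For the exo ortho path the calculation also tells the two bonds apart: C9-C5 is further along than C4-C6 at the transition state of the exo ortho path.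

The two carbons of the dienophile can be compared across the paths. The exo meta path shows a charge of -0.20 e on C6 at the transition state of the exo meta path and a charge of -0.15 e on C5. The exo ortho path shows a charge of -0.08 e on C5 at the transition state of the exo ortho path and a charge of -0.27 e on C6. The endo ortho path has a charge of -0.11 e on C5 at the transition state of the endo ortho path and a charge of -0.24 e on C6. The endo meta path has a charge of -0.18 e on C6 at the transition state of the endo meta path and a charge of -0.17 e on C5.

A second set of barriers comes from the level of the geometries themselves. This set contains a barrier on the exo meta path of 14.7 kcal/mol in electronic energy above the separated molecules at B3LYP-D3(BJ)/def2-SVP in the gas phase and a barrier on the exo ortho path of 13.8 kcal/mol in electronic energy above the separated molecules at B3LYP-D3(BJ)/def2-SVP in the gas phase. It also contains a barrier on the endo ortho path of 13.7 kcal/mol in electronic energy above the separated molecules at B3LYP-D3(BJ)/def2-SVP in the gas phase and a barrier on the endo meta path of 18.4 kcal/mol in electronic energy above the separated molecules at B3LYP-D3(BJ)/def2-SVP in the gas phase.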